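Bonds to sort out in `CC(C)(C)[C:8]1=[C:9](C)[CH2:3][CH:10]=[CH:2][CH2:6]1>>CC(C)(C)[c:8]1[c:9](C)[cH:3][cH:10][cH:2][cH:6]1.[H][H]`: H6-H3 has to form, and H6-C6 and C3-H3 have to break. So one bond forms and two break, every one of them at hydrogen.

Left side: `CC1=C(C(C)(C)C)CC=CC1`, a six-membered carbon ring with two ring double bonds and two substituents. Right side: the arene `Cc1ccccc1C(C)(C)C` and dihydrogen `[H][H]`.

As drawn, from left to right, this step is a loss of dihydrogen from a cyclohexa-1,4-diene to an arene.

Walking round the ring of the reactant by label, for my own later sanity: C8, C9, C3, C10, C2, C6, and back to C8. The double bonds are C8-C9 and C10-C2. C3 and C6 are the two methylene carbons, and they keep those double bonds apart. Each methylene carbon holds two hydrogens, one of them named: H3 on C3, H6 on C6. The unnamed hydrogen stays put, and in the arene C3 and C6 are ring carbons with one hydrogen each.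

Note that C3 and C6 are not neighbours. Two ring atoms lie between them either way round: C10 and C2 on one side, C9 and C8 on the other. So the two hydrogens that pair up start out on different carbons.

Now the groups. The tert-butyl group stands on C8 and the methyl group on C9, two neighbouring ring carbons, and neither of these carbons carries a hydrogen. C6, which gives up H6, therefore has the tert-butyl-bearing C8 right next to it. C3, which gives up H3, has the methyl-bearing C9 right next to it. The other neighbours are C2 for C6 and C10 for C3, and each of those bears one hydrogen and no substituent. C3 and C6 themselves bear nothing beyond their hydrogens, so the two ends differ only in what stands next door.

The ring bonds need a line too. C6-C8, C6-C2, C9-C3 and C3-C10 are single in the diene and gain double-bond character in the arene. C8-C9 and C10-C2, the double bonds of the diene, become ring bonds of the arene. The tert-butyl group stays on C8 and the methyl group on C9 from one end of the step to the other, and the carbon skeleton of the ring stays whole.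

Energies are electronic, at B3LYP-D3(BJ)/def2-SVP in the gas phase, counted from the minimum at the reactant end of the path; how far a bond has come means the share made of its change in Wiberg bond order between the path's two ends. The barrier comes to 43.3 kcal/mol, the reaction energy to -4.1 kcal/mol. The saddle point has H6-H3 at 1.03 Å (bond order 0.43), H6-C6 at 1.50 Å (bond order 0.46) and C3-H3 at 1.50 Å (bond order 0.46). The 113 steps of its class, computed alike, have a median of 48% for how far the three forming and breaking bonds have come at the saddle point, and eight of ten lie between 46% and 48%; here it is 48% on the mean: this step lies at the upper edge of that span, within a point of its end. Cut in two at their median reaction energy, -2.4 kcal/mol, these steps stand so: the more downhill half has its saddle points at a median of 47%, the other half at 48%: within a point of each other: in this class the two halves do not part; this step is of the more downhill half. The 167 classes computed alike, cut in three by their median reaction energies: in the most downhill third (-107.9 kcal/mol to -35.0 kcal/mol) the classes' saddle points lie at a median of 26%, in the middle third at 39%, in the third at the uphill end (-7.8 kcal/mol to +38.4 kcal/mol) at 51%; this step's class, at -2.4 kcal/mol, is of the last third; for related steps textbooks know this direction, the more downhill the earlier the saddle point, as the Hammond postulate. In this step's class the bonds have come within 2 points of the class's median in eight of ten or more of the steps: so much to allow for on a next step of the class.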